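`Fc1cccc([C@@H:2]2[CH2:5][C@@H:11]3[CH:4]=[CH:1][C@H:10]2[CH:7]=[CH:6]3)c1>>Fc1cccc([CH:2]=[CH2:5])c1.[cH:11]1[cH:4][cH:1][cH:10][cH:7][cH:6]1`

`N#CC[C@@H:2]1[CH2:5][C@H:11]2[CH:4]=[CH:1][C@@H:10]1[CH:7]=[CH:6]2>>N#CC[CH:2]=[CH2:5].[cH:11]1[cH:4][cH:1][cH:10][cH:7][cH:6]1`

The two reactions drawn here belong to one class: read from left to right, each is a retro-Diels-Alder loss of an alkene from a bicyclooctadiene to an arene.

What stays the same in both reactions is the bicyclic frame: the bridgehead carbons C10 and C11 are joined by three bridges of two carbons each. Two of these bridges, C4-C1 and C7-C6, are drawn as double bonds. The third is saturated and consists of C2, bonded to C10, and the methylene carbon C5, bonded to C11. In the 3-fluorophenyl member and the cyanomethyl member alike, two bonds break, C11-C5 and C10-C2, and no bond forms between atoms that were apart in the reactant. C2-C5 rises to a double bond, and this two-carbon unit leaves as the alkene. The six remaining atoms, C11, C4, C1, C10, C7 and C6, make up the ring of benzene, `c1ccccc1`, which is the same product in both reactions.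

The one group that is changed stands directly on C2, an atom that loses its bond to C10. In the 3-fluorophenyl member, C2 carries a benzene ring with fluorine meta to the point of attachment. In the cyanomethyl member, C2 carries a methylene carbon bearing a cyano group. The alkene from the 3-fluorophenyl member is `[CH2:5]=[CH:2]c1cccc(F)c1`, and that from the cyanomethyl member is `[CH2:5]=[CH:2]CC#N`; in each, the group stays on C2 and C5 is the terminal methylene carbon.

Both levels use one set of geometries, optimised at B3LYP-D3(BJ)/def2-SVP; both members' barriers are counted from the reactant at its lowest located minimum; no lower barrier is named where the two lie within 1.0 kcal/mol; the numbers compared are electronic energies in the gas phase.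

At M06-2X/def2-TZVP the calculation gives 28.1 kcal/mol for the 3-fluorophenyl member and 32.5 kcal/mol for the cyanomethyl member; the gap is 4.4 kcal/mol, and the lower barrier is the 3-fluorophenyl member's.

The 3-fluorophenyl member comes to a barrier of 31.8 kcal/mol at ωB97M-V/def2-TZVP, the cyanomethyl member to one of 35.6 kcal/mol; the gap is 3.8 kcal/mol, and the lower barrier is the 3-fluorophenyl member's.

Between M06-2X/def2-TZVP and ωB97M-V/def2-TZVP the two barriers move by +3.7 kcal/mol (the 3-fluorophenyl member) and +3.1 kcal/mol (the cyanomethyl member); taken as the cyanomethyl member's barrier less the 3-fluorophenyl member's, the gap is +4.4 kcal/mol at M06-2X/def2-TZVP and +3.8 kcal/mol at ωB97M-V/def2-TZVP, a move of 0.6 kcal/mol.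

Taking the counted pairs of the class together, 130 pairs of 110 reactions, the median size of a barrier's move is 3.2 kcal/mol, that of a gap's move 0.1 kcal/mol; 0.3 kcal/mol or less is the move of eight gaps in ten; where the gap is called at M06-2X/def2-TZVP, in 61 pairs, the order holds at ωB97M-V/def2-TZVP in 58, turns in none and is too close to call in 3; this pair is one of those counted.

Where a further pair of the class comes in, what the gap is at M06-2X/def2-TZVP serves as the estimate at ωB97M-V/def2-TZVP, and eight of ten stay within 0.3 kcal/mol of that; a single barrier is another matter: its median move, 3.2 kcal/mol, is at least twice the gap's, 0.1 kcal/mol; these numbers are on the change of level alone, not on how true either level is.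

This pair's gap moves by 0.6 kcal/mol, beyond the allowance of 0.3 kcal/mol; the 3-fluorophenyl member has the lower barrier at M06-2X/def2-TZVP and at ωB97M-V/def2-TZVP alike: the order holds.

How often such an estimate holds was counted on some computed cases of the class; for further cases it may hold less often.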